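Which bonds have to be made, and which broken, in `C([CH:4]=[CH2:1])Oc1[c:6]c(COC)c(c(c(O)c1=O)C(=O)OC)C(=O)OC>>O(C(c1c(COC)[c:6]2c(OC[C@H:4]2[CH2:1])c(c(O)c1C(OC)=O)=O)=O)C`? One bond forms, C4-C6, and no bond is drawn as breaking. C1-C4 turns into a single bond: you see it drawn double on the left and single on the right. The change drawn is a closure of a five-membered ring by an aryl radical on an allyl group.

What sits around the reacting atoms? The reactant carries a seven-membered carbon ring. On that ring, C6 bears the unpaired electron and no substituent. One neighbour of C6 holds the methoxymethyl group, and the other holds the ether oxygen of the allyl group. Round the ring you also find a carbonyl group, a hydroxyl group and two ester groups. C4 is the inner alkene carbon, bonded to the methylene next to that oxygen, and C1 is the terminal methylene. In the product, C1 carries the unpaired electron.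

What do you need to ask, then? Look at the alkene: the reactant has a C1-C4 length of 1.32 Å in the path's first minimum. How far apart are C4 and C6 at the saddle, and what has become of the alkene bond there? The computed structure has a C4-C6 separation of 2.34 Å in the transition structure, beside C1-C4 at 1.34 Å in the transition state. And the product? The new ring shows C4-C6 measuring 1.54 Å in the path's last minimum, next to C1-C4 at 1.49 Å at the path's product end.

Now the energies: barriers count from the starting minimum, as gas-phase free energy (Grimme's treatment of low modes, 1 atm and 298 K). A neural network potential named OrbMol v2 produced both geometries and energies. How high is the climb? The step has a 2.2 kcal/mol barrier. And where does it finish? The computation finds a -27.7 kcal/mol reaction energy, from the first minimum to the last. The path was followed from a single starting conformer. The potential mimics ωB97M-V with def2-TZVPD.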